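`CCOC(=O)N1CCC2(CC1)C[C:3](=[O:4])[C@@H](C)O2.[RuH:5]<-1<-2<-3<-4<-5<-6(<-[c]7(C(C)C)[cH]5[cH]1[c]4(C)[cH]3[cH]27)[O]CC[NH:6]6C`

My organic partner is a ketone, with C3-O4 as its carbonyl. C3 sits in a five-membered ring that holds one ring oxygen, between a methylene and a carbon bearing a methyl group. That ring shares its far carbon with a piperidine ring, whose nitrogen carries an ethyl carbamate group. I find no bond drawn from this ketone to the metal complex beside it.

Here is the step: `CCOC(=O)N1CCC2(CC1)C[C:3](=[O:4])[C@@H](C)O2.[RuH:5]<-1<-2<-3<-4<-5<-6(<-[c]7(C(C)C)[cH]5[cH]1[c]4(C)[cH]3[cH]27)[O]CC[NH:6]6C>>CCOC(=O)N1CCC2(CC1)C[C@H:3]([OH:4])[C@@H](C)O2.[Ru:5]<-1<-2<-3<-4<-56(<-[cH]7[cH]1[c]2([cH]3[cH]4[c]57C)C(C)C)[N:6](C)CC[O]6`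

The origin of both geometries and energies is OrbMol v2, which is a neural network potential. I look at the metal next. The ligands on Ru5 at the start include cymene and an amino alkoxide. I see the alkoxide oxygen and N6 complete a five-membered ring with Ru5. Ru5 also carries H5, and N6 carries H6 and a methyl group. In the drawing C3-H5 and O4-H6 form while Ru5-H5 and N6-H6 break. In kind, the step is a transfer of two hydrogens, one from ruthenium and one from nitrogen, to a carbonyl group.

The drawing leaves me with questions. Do the two partners stay together at both ends? How far has each hydrogen travelled at the transition state? Do both hydrogens cross in one event, or does one go first? What does the climb cost, and where does the step finish?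

I begin with the two ends. At the start and at the end the two drawn molecules make up one complex. Bond lengths at the start and the end are left out, as too few were checked.

Now I go to the saddle point and take the atoms in turn. At the transition state C3-H5 is 1.22 Å, and Ru5-H5 is 1.92 Å at the saddle point. O4-H6 reads 1.34 Å at the saddle point, and at the saddle point N6-H6 comes to 1.16 Å. At the saddle point the hydride lies nearer to carbon than to the metal but still bridges both, and the proton is on the move. O4-C3 stands at 1.32 Å in the transition structure, and at the saddle point Ru5-N6 stands at 2.10 Å. The angle Ru5-H5-C3 is 149° at the saddle point, and at the saddle point the angle N6-H6-O4 comes to 170°. A stop on the way, at an ion pair in which only the hydride has moved, is not ruled out by this method, and it would mean a second saddle point.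

I turn to the energies. OrbMol v2 imitates ωB97M-V/def2-TZVPD; a small network taught at this level on similar steps corrected its electronic energies. Zero-point energy is not part of the electronic energies, and a hydrogen moves in this step. Numbers mean gas-phase electronic energy, counted from the first minimum. I read a climb of 13.4 kcal/mol to the saddle point. The start is one located arrangement of the partners, in one conformer, which need not be the lowest. The end lies 3.4 kcal/mol above the start. This is a single step of the cycle, from a complex treated as already formed.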